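One bond has to be made and three broken in `C[Si](C)(C)c1cc[c:2](-[c:5]2[n:7][o:9][c:1](=O)[o:8]2)cc1>>C[Si](C)(C)c1cc[c:2]([N:7]=[C:5]=[O:8])cc1.O=[C:1]=[O:9]`: C2-N7 forms, and C2-C5, N7-O9 and C1-O8 break. The step drawn here, read from left to right, is a loss of carbon dioxide from a dioxazolone to an isocyanate (the Lossen type).

The reactant `C[Si](C)(C)c1cc[c:2](-[c:5]2[n:7][o:9][c:1](=O)[o:8]2)cc1` is built on a benzene ring with two substituents para to each other. One ring carbon holds a trimethylsilyl group. Para to it stands C2, bonded to C5 of a five-membered heterocycle. Round that heterocycle from C5 run N7, O9, C1 and O8, and O8 is bonded back to C5, which gives a ring of two carbons, one nitrogen and two oxygens. C5 bears the aryl group and no other substituent, and N7 carries nothing outside the ring. O9 and O8 are both bonded to C1, and C1 bears an exocyclic carbonyl oxygen as well. No hydrogen stands on any reacting atom. The trimethylsilyl group and the benzene ring lie outside the list of changing bonds and are carried through unchanged.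

Two molecules stand on the right. In the isocyanate `C[Si](C)(C)c1cc[c:2]([N:7]=[C:5]=[O:8])cc1`, C2 now bears N7, N7 is doubly bonded to C5, and C5-O8 rises to a double bond, which leaves C5 with two double bonds and no aryl group. The trimethylsilyl group is para to that nitrogen. In carbon dioxide `O=[C:1]=[O:9]`, C1 holds only O9 and the carbonyl oxygen of the reactant, and O9-C1 rises to a double bond. The heterocycle has no counterpart in either product.

Counted from the reactant at its lowest located minimum: electronic energies, gas phase, geometries from B3LYP-D3(BJ)/def2-SVP throughout. This step's barrier is 42.1 kcal/mol at B3LYP-D3(BJ)/def2-SVP and 37.7 kcal/mol at B3LYP-D3(BJ)/def2-TZVP: it moves by -4.4 kcal/mol. Of its class 132 steps are computed alike: for them that move has a median of -3.9 kcal/mol, and eight of ten lie between -4.5 kcal/mol and -3.1 kcal/mol: this step lies inside that span. What to allow for on a next step of this class computed alike: 0.8 kcal/mol around the barrier at B3LYP-D3(BJ)/def2-SVP with the class's median added, as in eight of ten or more of these steps. Tried on this step: 38.2 kcal/mol expected, 37.7 kcal/mol found at B3LYP-D3(BJ)/def2-TZVP: off by 0.5 kcal/mol, inside the allowance. On the same geometries the more reliable ωB97M-V/def2-TZVP gives this step a barrier of 45.1 kcal/mol.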